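`CO[c:6]1[cH:4][cH:3]o[cH:1]1.C1CC1[CH:7]=[O:8]`

Question: what does exchanging the cyclopropyl group on C7 for a methyl group do to the barrier and the transition state of the exo addition of an aldehyde to `CO[c:6]1[cH:4][cH:3]o[cH:1]1`?

In `CO[c:6]1[cH:4][cH:3]o[cH:1]1` a methoxy group sits on C6, which lies between C1 and C4 in the ring, and the ring oxygen joins C1 to C3. The aldehyde partner is `[O:8]=[CH:7]C1CC1` in the cyclopropyl member and `C[CH:7]=[O:8]` in the methyl member. C3-C7 and C1-O8 form, C7-O8 drops to a single bond and C4-C6 rises to a double bond. The reacting atoms make a ring of six atoms. The group that varies stands directly on C7, an atom that gains a bond, and its neighbour O8 gains one too.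

The forecaster reasoned that C3 would attack C7 and that the barrier would depend on the electrophilicity of C7. It reasoned that cyclopropyl would feed more electron density into the carbonyl than methyl. It thought this donation would blunt the electrophilicity of C7. It expected the cyclopropyl ring to gain some dispersion stabilization against the furan, but it judged that this gain would weigh less than the deactivation. The forecaster concluded that the methyl member would have the lower barrier, and it guessed a size for the gap.

Unless something else is named, an energy here is an electronic energy at ωB97M-V/def2-TZVP on geometries from B3LYP-D3(BJ)/def2-SVP in the gas phase, and a barrier is counted from the separated molecules. The blind forecast that the methyl member would have the lower barrier holds: the barrier in electronic energy above the separated molecules at ωB97M-V/def2-TZVP//B3LYP-D3(BJ)/def2-SVP in the gas phase for the methyl member, 26.3 kcal/mol, is lower than that for the cyclopropyl member, 28.0 kcal/mol. On the size of the gap, the blind forecast of 1.5 kcal/mol for the gap by which the methyl member would lie below the other, both barriers taken in electronic energy above the separated molecules at ωB97M-V/def2-TZVP//B3LYP-D3(BJ)/def2-SVP in the gas phase, came out 0.2 kcal/mol too small, which counts as a hit. In the calculation, the barrier in electronic energy above the separated molecules at ωB97M-V/def2-TZVP//B3LYP-D3(BJ)/def2-SVP in the gas phase of the cyclopropyl member lies 1.7 kcal/mol above that of the methyl member.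

The bond that touches the changed carbon is C3-C7, and C1-O8 closes the ring through the carbonyl oxygen. Bond orders are Wiberg bond orders in the IAO basis and charges are IAO charges, at B3LYP-D3(BJ)/def2-SVP. For these two bonds and the atoms at their ends, the two members are about the same in the share of its change in bond order that C3-C7 has made, the share of its change in bond order that C1-O8 has made, the charge on C3, the charge on C1, the charge on C7 and the charge on O8, all at the transition state. Along the path, the transition state is central in both members.

The step ends in the bridged products `COC1=C[C@H]2O[C@@H]1O[C@@H]2C1CC1` for cyclopropyl and `COC1=C[C@H]2O[C@@H]1O[C@@H]2C` for methyl. At that end of the step, the reaction energy in electronic energy between the separate, relaxed molecules of the two sides at ωB97M-V/def2-TZVP//B3LYP-D3(BJ)/def2-SVP in the gas phase for the methyl member, -3.6 kcal/mol, is lower than that for the cyclopropyl member, -0.8 kcal/mol. As a last look at the barriers, the barrier in electronic energy above the separated molecules at B3LYP-D3(BJ)/def2-SVP in the gas phase for the cyclopropyl member, 26.9 kcal/mol, is higher than that for the methyl member, 24.2 kcal/mol.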